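Take the reaction as drawn and look at what stands on each atom that reacts: `c1ccc([N-:3][N+:9]#[CH:8])cc1.c1coc([C:4]#[N:6])n1>>c1ccc(-[n:3]2[n:9][cH:8][n:6][c:4]2-c2ncco2)cc1`. As drawn, from left to right, this step is a 1,3-dipolar cycloaddition of a nitrile imine to a nitrile. The left-hand partner, `[CH:8]#[N+:9][N-:3]c1ccccc1`, has a chain of three atoms, N3, N9 and C8. N3 carries a phenyl group and a formal minus charge. N9 carries a formal plus charge and no group of its own: its two neighbours are N3 and C8. C8 is the end of the chain and carries one hydrogen, and C8-N9 is drawn as a triple bond.

The other partner, `[N:6]#[C:4]c1ncco1`, has a cyano group made of C4 and N6, also drawn with a triple bond. N6 is the open end of that group and has no substituent. C4 is joined to an oxazole ring. That ring has five members: three carbons, one oxygen and one nitrogen. The carbon that holds the cyano group stands between the ring oxygen and the ring nitrogen.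

Now the bonds. C8 meets N6, and C8-N6 forms as a new bond. N3 meets C4, and N3-C4 forms as a new bond. These are the two bonds that form, each between a carbon and a nitrogen, and no bond breaks. C8-N9 and N6-C4 both stay as bonds of the new ring, and their order goes down from the triple bonds drawn on the left. The bond between the two nitrogens of the chain stays in place.

Nothing leaves: every atom of both partners stands in the product, `c1ccc(-[n:3]2[n:9][cH:8][n:6][c:4]2-c2ncco2)cc1`. Its new ring is a triazole made of N3, N9, C8, N6 and C4. The phenyl group remains on N3, the oxazole ring remains on C4, and these two ring atoms are neighbours, joined by the new bond. C8 keeps its hydrogen and stands between N9 and N6. The product is drawn with no formal charges.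

Counted from the complex of the two partners, the energies are electronic, at B3LYP-D3(BJ)/def2-SVP in the gas phase; how far a bond has come is measured by the share made of its change in Wiberg bond order from end to end of the path. 12.8 kcal/mol is the barrier, -73.4 kcal/mol the reaction energy. The saddle point has C8-N6 at 2.06 Å (bond order 0.32) and N3-C4 at 2.40 Å (bond order 0.16). 18%: so far, on the mean, the two forming bonds have come at the saddle point; over 47 steps of the class, computed alike, the median is 17%, and the middle eight tenths run from 15% to 18%: this step lies at the upper edge of that span, within a point of its end. Up to a reaction energy of -78.0 kcal/mol, their median, these steps make up the more downhill half, with saddle points at a median of 17%; the other half at 17%: within a point of each other: in this class the two halves do not part; this step is of the less downhill half. Beside two other classes computed alike, from the most downhill on, each with its median reaction energy and the median of how far the bonds have come at its saddle points: this step's class, 47 steps: -78.0 kcal/mol, 17%; a ring closure of an alpha-diazoimine to a 1,2,3-triazole, 70 steps: -21.4 kcal/mol, 20%; a loss of dihydrogen from a five-membered ring (a 1,4-elimination across the ring), 160 steps: +9.0 kcal/mol, 46%. A next step of this step's class has 2 points to allow for around the class's median: eight of ten or more of its steps keep within that.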